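Question: in the step `CS[C:2]([O:3][CH2:8][C:5](c1ccccn1)=[CH2:4])=[S:7]>>CS[C:2](=[O:3])[S:7][CH2:4][C:5](c1ccccn1)=[CH2:8]`, what stands on each side, and which bonds between the labelled atoms differ?

As drawn, from left to right, this step is a [3,3] rearrangement of an O-allylic thiono compound to the S-allylic thiolo compound, drawn as one step.

In the reactant `[CH2:4]=[C:5]([CH2:8][O:3][C:2](=[S:7])SC)c1ccccn1`, C2 carries a methylthio group, is double-bonded to S7 and is single-bonded to O3. O3 is bonded to the methylene carbon C8, and C8 to C5. C5 bears a pyridine ring, attached through the ring carbon next to the ring nitrogen, and is double-bonded to the terminal methylene carbon C4. The pyridine ring therefore sits on the middle atom of the three-carbon unit C8, C5, C4, and both ends of that unit are methylene carbons.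

In the product `[CH2:8]=[C:5]([CH2:4][S:7][C:2](=[O:3])SC)c1ccccn1`, C2 is a carbonyl carbon that has single bonds to the methylthio group and to S7. S7 is bonded to the methylene carbon C4, and C5 is double-bonded to the terminal methylene carbon C8.

S7-C4 is the new bond, and O3-C8 is lost. C2-O3 rises to a double bond, and S7-C2 drops to a single bond. C8-C5 rises to a double bond, and C5-C4 drops to a single bond.

The comparison is of electronic energies in the gas phase; a reaction energy is the difference between the reactant and the product, each at its lowest located minimum; only the level of the energy changes: the geometries are those of B3LYP-D3(BJ)/def2-SVP. This step's reaction energy is -14.6 kcal/mol at M06-2X/def2-TZVP and -15.7 kcal/mol at ωB97M-V/def2-TZVP; the shift is -1.1 kcal/mol. Within the class, over 344 counted steps, the shift has a median of -1.4 kcal/mol, eight of ten from -1.8 kcal/mol to -1.1 kcal/mol; this step is among those counted and lies at the upper end of that span. For a further step in this class, take 1.4 kcal/mol off its reaction energy at M06-2X/def2-TZVP to estimate the one at ωB97M-V/def2-TZVP, give or take 0.4 kcal/mol, that span's farthest reach from its median; what the margin covers is the shift's spread among the counted steps, not the error of either level. On this step: -14.6 kcal/mol less 1.4 kcal/mol gives -16.0 kcal/mol, against -15.7 kcal/mol at ωB97M-V/def2-TZVP, 0.3 kcal/mol away, inside the margin.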